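On the left, each molecule carries one group at the atoms that react. `FC(F)(F)c1ccc([N:8]=[N+:7]=[N-:6])cc1` is an azide whose chain of N8, N7 and N6 hangs from a benzene ring through N8, and that ring has a trifluoromethyl group para to N8. `CC(=O)[C:9]#[CH:5]` is an alkyne with an acetyl group on C9 and a hydrogen on C5. The step as drawn runs `FC(F)(F)c1ccc([N:8]=[N+:7]=[N-:6])cc1.CC(=O)[C:9]#[CH:5]>>CC(=O)[c:9]1[n:6][n:7][n:8](-c2ccc(C(F)(F)F)cc2)[cH:5]1`. As drawn, from left to right, this step is a 1,3-dipolar cycloaddition of an azide to an alkyne.

N6 is the end of the azide chain, has no substituent and carries the formal minus charge as drawn; N7, in the middle, carries the formal plus charge. N8 has a double bond to N7. Two bonds form: N8-C5 and N6-C9. N8-C5 joins the aryl-bearing nitrogen to the hydrogen-bearing carbon, and N6-C9 joins the free end of the azide to the acetyl-bearing carbon. Neither molecule loses an atom: every atom of both reactants stands in the one product, `CC(=O)[c:9]1[n:6][n:7][n:8](-c2ccc(C(F)(F)F)cc2)[cH:5]1`. That product is a neutral triazole, a ring of five atoms running N8, N7, N6, C9, C5, with three nitrogens in a row and two carbons. The formal charges on N7 and N6 are gone. The triple bond between C5 and C9 is gone as well, and C5-C9 is a ring bond in the product. C5, the one ring atom with a hydrogen, lies between N8 and C9.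

Reaction energies are differences between the separate, relaxed molecules of the two sides; the geometries come from B3LYP-D3(BJ)/def2-SVP and stay the same at both levels; all energies are electronic energies in the gas phase. The reaction energy of this step is -70.9 kcal/mol at B3LYP/def2-SVP, -76.6 kcal/mol at B3LYP-D3(BJ)/def2-SVP; the shift is -5.7 kcal/mol. For this class (427 counted steps), the shift has its median at -6.7 kcal/mol; -8.2 kcal/mol to -5.3 kcal/mol holds eight of ten; this step, one of those counted, lies inside that span. For a further step in this class, take 6.7 kcal/mol off its reaction energy at B3LYP/def2-SVP to estimate the one at B3LYP-D3(BJ)/def2-SVP, with a margin of 1.5 kcal/mol, that span's farthest reach from its median; the margin is on the shift between the two levels alone, not on how accurate either level is. Worked on this step, -70.9 kcal/mol less 6.7 kcal/mol makes -77.6 kcal/mol; at B3LYP-D3(BJ)/def2-SVP the calculation gives -76.6 kcal/mol, 1.0 kcal/mol away, inside the margin.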